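`c1cc(ccc1S(=O)(=O)N1c2c(c(F)ccc2F)CC[C@@H]1CO[C:6]([N:2]1[CH2:8][CH2:1][CH:7]([CH2:3][CH2:9]1)[N:5]1CCCCC1)=[O:4])Cl`

Start with the rings. A chlorobenzene ring is tied through a sulfonyl group to the nitrogen of a saturated ring, and that saturated ring is fused to a benzene ring with a fluorine on each carbon beside the fusion. From the carbon next to that nitrogen, a methylene and an oxygen lead to the carbonyl carbon C6, and C6 joins through N2 to a piperidine, which carries a second piperidine through N5 on C7. `c1cc(ccc1S(=O)(=O)N1c2c(c(F)ccc2F)CC[C@@H]1CO[C:6]([N:2]1[CH2:8][CH2:1][CH:7]([CH2:3][CH2:9]1)[N:5]1CCCCC1)=[O:4])Cl`

Both energies and geometries were taken from a neural network potential named OrbMol v2. Our moving ring is C8-C1-C7-C3-C9-N2, the piperidine in the middle of the chain. Its nitrogen N2 holds the carbonyl C6 with its oxygen O4, C7 holds the outer piperidine, and C8, C1, C3 and C9 carry only hydrogens. The step is a piperidine ring moving out of its chair.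

The drawing leaves several things open. Which way does N5 stand on C7 at the start? What forms lie at the two ends of the step? How far does the ring pucker at each point? Does N2 stay pyramidal as the ring moves, and does the C6-N2 unit keep flat? What does the step cost in energy, each way?

N5 on C7 is equatorial in the starting chair. A chair lies at the start and a boat-like form at the end. The potential was fitted to ωB97M-V/def2-TZVPD. The total pucker of the ring reads 0.60 Å at the top, against 0.56 Å in the chair and 0.72 Å in the boat-like form. The sum of the three bond angles at N2 goes from about 350° in the chair to 360° at the top and to about 360° in the boat-like form. The departure from flat about C6-N2 measures about 5° at the top.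

Now the energies. Gas-phase electronic energy is meant, counted from the starting form. The ring needs a climb of 5.2 kcal/mol to the saddle point. The path was traced from one starting conformer. The step ends 2.0 kcal/mol above its start. The boat-like form then faces 3.2 kcal/mol for the reverse step. The step ends before the opposite chair, which was left out.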